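`C[c:5]1o[c:1](N)[cH:7][c:2]1N`

The bonds to be made and broken here lie among C1, C2, C5 and C7 of this reaction: `C[c:5]1o[c:1](N)[cH:7][c:2]1N>>C[C:5]12O[C:1]1(N)[CH:7]=[C:2]2N`. What is called its class here: steps of two public data sets, computed anew, whose bonds form, break and change in order between the same elements and in the same pattern as this one's. The starting molecule is a furan, a five-membered ring of one oxygen and four carbons, running from C5 through the oxygen to C1, on to C7 and C2, and back to C5. C5 carries a methyl group, C1 an amino group, C2 a second amino group and C7 a hydrogen. In the drawing with localised double bonds, these are C1-C7 and C5-C2, and C2-C7 is the single bond that links them. The oxygen is bonded to C1 and to C5 on both sides of the arrow. One new bond has to be made: C1-C5, across the ring, between the two carbons attached to the oxygen. It joins the carbon with the amino group to the carbon with the methyl group. No bond breaks. C1-C7 drops to a single bond, C5-C2 drops to a single bond, and C2-C7 rises to a double bond. The product is a fused bicycle of the same formula as the furan. The new bond C1-C5 is shared by a three-membered ring of C1, C5 and the oxygen and a four-membered ring of C1, C7, C2 and C5. C1 now bears the amino group, the oxygen, C5 and C7; C5 bears the methyl group, the oxygen, C1 and C2. The double bond of the four-membered ring has the amino group on C2 at one end and the hydrogen on C7 at the other. On geometries from B3LYP-D3(BJ)/def2-SVP throughout: electronic energies in the gas phase, with barriers from the minimum at the reactant end of the path. At M06-2X/def2-TZVP this step's barrier is 76.0 kcal/mol, at ωB97M-V/def2-TZVP 75.6 kcal/mol: a move by -0.4 kcal/mol. Eight of ten of the 59 steps of its class computed alike show a move between -2.1 kcal/mol and -0.6 kcal/mol, with a median of -1.2 kcal/mol: this step lies over the upper end of that span. In eight of ten or more of these steps the class's median, added to the barrier at M06-2X/def2-TZVP, gave the barrier at ωB97M-V/def2-TZVP to within 0.9 kcal/mol: on a next step of the class computed alike allow for that much. For this step the sum is 74.8 kcal/mol and the barrier at ωB97M-V/def2-TZVP 75.6 kcal/mol: 0.8 kcal/mol apart, within the allowance; the allowance is the longer of the span's two sides, so a step beyond the span's nearer end can still lie within the allowance; taken as it is, the barrier at M06-2X/def2-TZVP misses that at ωB97M-V/def2-TZVP by 0.4 kcal/mol; this step is itself among the 59 steps counted.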